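Start with what sits where. Diazomethane, `[CH2:2]=[N+:4]=[N-:8]`, is a bare chain of three atoms: the methylene end C2, the central nitrogen N4 and the terminal nitrogen N8, with no substituent on any of them. The alkene `CC(C)/[CH:7]=[CH:1]/[N+](=O)[O-]` has one group at each end of its double bond. C1 bears the nitro group, attached through the nitro nitrogen, and C7 bears the branched isopropyl group. Each of the two alkene carbons keeps one hydrogen.

What does the fork look like? C2 and N8 are the two ends of the chain, C1 and C7 the two ends of the alkene, and there are exactly two ways to line them up. On the nitro-bearing carbon at nitrogen path, C2 bonds to C7 and N8 bonds to C1: `[CH2:2]=[N+:4]=[N-:8].CC(C)/[CH:7]=[CH:1]/[N+](=O)[O-]>>CC(C)[C@@H:7]1[CH2:2][N:4]=[N:8][C@H:1]1[N+](=O)[O-]`. On the nitro-bearing carbon at carbon path, C2 bonds to C1 and N8 bonds to C7: `[CH2:2]=[N+:4]=[N-:8].CC(C)/[CH:7]=[CH:1]/[N+](=O)[O-]>>CC(C)[C@@H:7]1[N:8]=[N:4][CH2:2][C@H:1]1[N+](=O)[O-]`. Two bonds form on each path, and each product is a five-membered ring. On both paths C2-N4 drops to a single bond, and the carbon-carbon double bond of the alkene drops to a single bond too. The two rings differ in their neighbours: in the first product C1 sits on N8 and C2 sits between C7 and N4, while in the second C7 sits on N8 and C2 sits between C1 and N4.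

The forecaster reasoned that the dipole would be the electron-rich partner here. The forecaster thought that the filled orbital of the dipole would meet the empty orbital of the alkene. It reasoned that this filled orbital would have its largest lobe on C2. It reasoned that the nitro group would polarize the empty orbital, with the large coefficient on C7 and a diminished one on C1. The forecaster argued that large should pair with large, C2 with C7 and N8 with C1. The forecaster expected that the nitro-bearing carbon at nitrogen path would have the lower barrier. The forecaster judged that the other path would pair large with small at both ends, and it guessed a size for the resulting gap.

Energies next. Barriers are counted from the separated molecules; unless something else is named they are given in electronic energy, in the gas phase, at ωB97M-V/def2-TZVP//B3LYP-D3(BJ)/def2-SVP. On the ordering of the two paths, the blind forecast that the nitro-bearing carbon at nitrogen path would have the lower barrier holds: the barrier in electronic energy above the separated molecules at ωB97M-V/def2-TZVP//B3LYP-D3(BJ)/def2-SVP in the gas phase on the nitro-bearing carbon at carbon path, 13.3 kcal/mol, is higher than that on the nitro-bearing carbon at nitrogen path, 9.9 kcal/mol. The blind forecast of 4.0 kcal/mol for the gap by which the nitro-bearing carbon at nitrogen path would lie below the other, both barriers taken in electronic energy above the separated molecules at ωB97M-V/def2-TZVP//B3LYP-D3(BJ)/def2-SVP in the gas phase, came out 0.6 kcal/mol too large, which counts as a hit.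

Now each path up to its transition state. The charges are IAO charges and the bond orders are of Wiberg's kind, in the IAO basis, at B3LYP-D3(BJ)/def2-SVP. The reacting atoms form a ring of five atoms at both saddle points. How far have the new bonds come at each one? One saddle point has 2.11 Å for C2-C7 and 2.48 Å for N8-C1 at the transition state of the nitro-bearing carbon at nitrogen path. There, at the transition state of the nitro-bearing carbon at nitrogen path, N8-C1 is less advanced than C2-C7. The other saddle point has 2.23 Å for C2-C1 and 2.21 Å for N8-C7 at the transition state of the nitro-bearing carbon at carbon path, and C2-C1 and N8-C7 are about equally far along at the transition state of the nitro-bearing carbon at carbon path. As for the position along the path, the transition state is early in both paths.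

Setting the two side by side, the nitro-bearing carbon at nitrogen path is favoured over the nitro-bearing carbon at carbon path, of the paths computed. In numbers, the barrier in electronic energy above the separated molecules at ωB97M-V/def2-TZVP//B3LYP-D3(BJ)/def2-SVP in the gas phase of the nitro-bearing carbon at nitrogen path lies 3.4 kcal/mol below that of the nitro-bearing carbon at carbon path.

Which atoms carry what at the two saddle points? Start with the methylene end: the charge on C2 at the transition state of the nitro-bearing carbon at carbon path, -0.27 e, and that at the transition state of the nitro-bearing carbon at nitrogen path, -0.27 e, are about the same. At the terminal nitrogen, the charge on N8 at the transition state of the nitro-bearing carbon at nitrogen path, -0.05 e, is more positive than that at the transition state of the nitro-bearing carbon at carbon path, -0.08 e. The alkene carbons carry a charge of -0.17 e on C1 at the transition state of the nitro-bearing carbon at nitrogen path and a charge of -0.10 e on C7. Their counterparts are a charge of -0.13 e on C1 at the transition state of the nitro-bearing carbon at carbon path and a charge of -0.13 e on C7.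

Past the saddle points lie the two rings, and the reaction energy in electronic energy between the separate, relaxed molecules of the two sides at ωB97M-V/def2-TZVP//B3LYP-D3(BJ)/def2-SVP in the gas phase on the nitro-bearing carbon at carbon path, -39.6 kcal/mol, is lower than that on the nitro-bearing carbon at nitrogen path, -36.3 kcal/mol. The last entry in these notes is a second pair of barriers: the barrier in electronic energy above the separated molecules at B3LYP-D3(BJ)/def2-SVP in the gas phase on the nitro-bearing carbon at nitrogen path, 6.5 kcal/mol, is lower than that on the nitro-bearing carbon at carbon path, 9.8 kcal/mol.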